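How high is the climb in `CC(C)O[C:9]1=[C:1](Cl)[C:2](=[O:7])[C:6](=[O:8])[N:3]1C>>CC(C)O/[C:9]([C:1](Cl)=[C:2]=[O:7])=[N:3]\C.[C-:6]#[O+:8]`, and how do its bonds change?

Let us begin with the drawing. The reactant is a five-membered ring. C9 carries the isopropoxy group and stands double-bonded to C1, which bears the chlorine. C2 holds the carbonyl oxygen O7, and its neighbour C6 holds the carbonyl oxygen O8. N3 bears a methyl group and links C6 to C9. Two bonds break, N3-C6 and C6-C2, and C6 leaves with O8. N3-C9 rises to a double bond, C2-C1 rises to a double bond, C6-O8 rises to a triple bond, and C1-C9 drops to a single bond.

The step drawn here, read from left to right, is a loss of carbon monoxide from a pyrrole-2,3-dione to an imidoylketene.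

From the structures one would expect C6-C2 to be the weak link because it joins two carbonyl carbons. The forecaster reasoned that N3-C6 would resist stretching because the lone pair on N3 would be feeding the C6 carbonyl. It expected C6-C2 to lengthen first and N3-C6 to give way only once that lone pair turned toward C9. The forecaster pictured a path in two stages and a central transition state. The forecaster judged that the weak C6-C2 bond would keep the barrier down and that the lost donation into C6 would push it up.

Now to the path itself. For what comes next, the level is B3LYP-D3(BJ)/def2-SVP in the gas phase and the energies are given in electronic energy, unless something else is named; a barrier is counted from the minimum at the reactant end of the path. The charges are IAO charges and the bond orders are of Wiberg's kind, in the IAO basis.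

Watch N3-C6 and C6-C2: 1% into the stretch of the path in which the bonds change, the electronic energy at B3LYP-D3(BJ)/def2-SVP in the gas phase stands at 12.7 kcal/mol above the minimum at the reactant end of the path; N3-C6 is 1.42 Å long (bond order 1.06), C6-C2 is 1.67 Å long (0.80).

Do the two bonds on C6 change one after the other? N3-C6 reaches half of its change at 35% of the stretch of the path in which the bonds change, and C6-C2 reaches half of its change at 45% of that stretch. The blind forecast that C6-C2 would change before N3-C6 along the path has these numbers leaning against it: they put N3-C6 ahead, though not by enough on every measure for a firm call.

Stay with N3-C6 and C6-C2: 50% into the stretch of the path in which the bonds change, the electronic energy at B3LYP-D3(BJ)/def2-SVP in the gas phase stands at 49.4 kcal/mol above the minimum at the reactant end of the path; N3-C6 is 2.06 Å long (bond order 0.35), C6-C2 is 2.12 Å long (0.36). At 50% of that stretch the path is not yet at its end: the energy there lies 7.1 kcal/mol above the minimum at the product end of the path. The calculation gives a reaction energy in electronic energy between the minima at the two ends of the path at B3LYP-D3(BJ)/def2-SVP in the gas phase that comes to 42.3 kcal/mol.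

Where does the transition state lie? The transition state lies at 60% of the stretch of the path in which the bonds change. The blind forecast that the transition state would be central does not hold: the two breaking bonds have made 76% of their change in bond order at the transition state, on average: by that measure (under 40% early, over 60% late) it is late; where it lies on the way, in per cent of the stretch, is another measure. As for the shape of the path, the blind forecast that the path would run in two stages does not hold: the path runs in one stage.

And the height of the climb? The step carries a 47.1 kcal/mol barrier in electronic energy above the minimum at the reactant end of the path at ωB97M-V/def2-TZVP//B3LYP-D3(BJ)/def2-SVP in the gas phase. The path itself shows a 50.2 kcal/mol barrier in electronic energy above the minimum at the reactant end of the path at B3LYP-D3(BJ)/def2-SVP in the gas phase. The blind forecast of 36.0 kcal/mol for the barrier in electronic energy above the minimum at the reactant end of the path at B3LYP-D3(BJ)/def2-SVP in the gas phase came out 14.2 kcal/mol too low. With the geometries unchanged, a better level, ωB97M-V/def2-TZVP, gives this step a reaction energy of +33.7 kcal/mol.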